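`CC[C:5]1=[C:2](OC)[CH2:6][O:4][C:7](=O)[CH2:9]1`

As drawn, both lactones carry a methoxy group on C2, and they differ only in the group on C5: ethyl in `CC[C:5]1=[C:2](OC)[CH2:6][O:4][C:7](=O)[CH2:9]1` and fluoro in `CO[C:2]1=[C:5](F)[CH2:9][C:7](=O)[O:4][CH2:6]1`. Each ring has six atoms, with a double bond between C2 and C5. C9-C7 and C6-O4 break, carbon dioxide leaves and a diene remains. C9-C5, C2-C6 and C7-O4 rise to a double bond, while C5-C2 drops to a single bond. The varied group therefore sits directly on a reacting atom, one bonded to both C2 and C9.

The forecaster pictured a partial positive charge building over C6, C2 and C5 at the transition state, with the methoxy group as the main stabilizer, though it was probably mistaken about that group, which sits on the middle carbon of this allyl unit and so cannot share the charge by resonance. A group on C5 that feeds electron density into this system should lower the barrier, and one that pulls density away should raise it. The forecaster judged ethyl to be a mild donor that would stabilize this charge and the forming double bond between C5 and C9. It reasoned that fluorine would act as a strong sigma acceptor with lone-pair donation too weak to offset its inductive pull. It argued that the fluoro reactant would lose some stabilization as C5-C2 became a single bond. The forecaster expected the ethyl member to have the lower barrier, and it guessed a size for the gap.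

Energies are given in electronic energy at ωB97M-V/def2-TZVP//B3LYP-D3(BJ)/def2-SVP in the gas phase, unless something else is named, and a barrier is counted from the reactant at its lowest located minimum. The blind forecast that the ethyl member would have the lower barrier holds: the barrier in electronic energy above the reactant at its lowest located minimum at ωB97M-V/def2-TZVP//B3LYP-D3(BJ)/def2-SVP in the gas phase for the fluoro member, 44.3 kcal/mol, is higher than that for the ethyl member, 42.6 kcal/mol. On the size of the gap, the blind forecast of 2.5 kcal/mol for the gap by which the ethyl member would lie below the other, both barriers taken in electronic energy above the reactant at its lowest located minimum at ωB97M-V/def2-TZVP//B3LYP-D3(BJ)/def2-SVP in the gas phase, came out 0.8 kcal/mol too large, which counts as a hit. In the calculation, the barrier in electronic energy above the reactant at its lowest located minimum at ωB97M-V/def2-TZVP//B3LYP-D3(BJ)/def2-SVP in the gas phase of the ethyl member lies 1.7 kcal/mol below that of the fluoro member.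

The next place to look is each transition state, and bond orders are Wiberg bond orders in the IAO basis, at B3LYP-D3(BJ)/def2-SVP. Of the two breaking bonds, at the transition state of the ethyl member, C6-O4 is further along than C9-C7. The other member has its own answer: at the transition state of the fluoro member, C6-O4 is further along than C9-C7. Set side by side, the two members are about the same in the mean share of their change in bond order that the two breaking bonds have made, the share of its change in bond order that C9-C7 has made, the share of its change in bond order that C6-O4 has made and the synchronicity, all at the transition state. As for the position along the path, the transition state is central in both members.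

At the end of the step, with carbon dioxide and the diene apart, the reaction energy in electronic energy between the separate, relaxed molecules of the two sides at ωB97M-V/def2-TZVP//B3LYP-D3(BJ)/def2-SVP in the gas phase for the fluoro member, -5.3 kcal/mol, is lower than that for the ethyl member, -2.3 kcal/mol. At the level that supplied the geometries, the barrier in electronic energy above the reactant at its lowest located minimum at B3LYP-D3(BJ)/def2-SVP in the gas phase for the ethyl member, 36.4 kcal/mol, is lower than that for the fluoro member, 39.8 kcal/mol.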